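I start with what is drawn. The reactant is `[CH3:3][N:9]1[C@H:4]2[C@H]3C[C@@H]1[C@H]32`, a saturated amine in a small fused cage. N9 carries a methyl group, and C3 is that methyl carbon. H3 is one of its hydrogens. On the other side of N9 sits C4, a ring carbon that carries H4 and is bonded to two further ring carbons. So the reacting atoms run H3, C3, N9, C4, H4, and they close a ring of five atoms at the transition state.

What must happen? C3-H3 breaks. C4-H4 breaks. H3-H4 forms, and the two hydrogens leave as `[H][H]`. What stays is `[CH2-:3][N+:9]1=[C:4]2[C@H]3[C@@H]2C[C@H]31`, drawn with a positive N9 doubly bonded to C4 and a negative charge on C3.

Now I guess from the structures alone, the way a forecaster did. The forecaster reasoned that the molecule offers no outside taker for either hydrogen, so that the two would have to serve each other in a single cyclic shift. It expected the product to be costly, since it carries separated charges and a trigonal carbon inside a small cage. On that reasoning the barrier should sit beyond thermal reach. The forecaster thought that the lone pair on N9 could assist the departure of H4, while H3 would leave unaided. It therefore expected C4-H4 to change before C3-H3. It expected no intermediate between the two breakings. The forecaster argued that a strongly endothermic step should have a product-like transition state.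

Now I walk the path. Two conventions come in here. For the energies, energies are given in electronic energy at B3LYP-D3(BJ)/def2-SVP in the gas phase, unless something else is named, and a barrier is counted from the minimum at the reactant end of the path. For the bonds, bond orders are Wiberg bond orders in the IAO basis.

I look at the start of the stretch, with my eyes on the two hydrogens and the carbons that hold them. The calculation gives a point there: 5% into the stretch of the path in which the bonds change, the electronic energy at B3LYP-D3(BJ)/def2-SVP in the gas phase stands at 58.5 kcal/mol above the minimum at the reactant end of the path; H3-H4 is 1.55 Å long (bond order 0.05), C3-H3 is 1.46 Å long (0.86), C4-H4 is 1.15 Å long (0.88).

Next I want the top. Where does it lie? By the calculation, the transition state comes at 40% of the stretch of the path in which the bonds change. The climb to it comes out as a barrier of 99.4 kcal/mol in electronic energy above the minimum at the reactant end of the path at B3LYP-D3(BJ)/def2-SVP in the gas phase. On the same geometries the calculation also gives a barrier of 107.5 kcal/mol in electronic energy above the minimum at the reactant end of the path at ωB97M-V/def2-TZVP//B3LYP-D3(BJ)/def2-SVP in the gas phase. On the height: the blind forecast of 85.0 kcal/mol for the barrier in electronic energy above the minimum at the reactant end of the path at B3LYP-D3(BJ)/def2-SVP in the gas phase came out 14.4 kcal/mol too low.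

I step just past the top and look at the same three bonds again. There the calculation finds this: 48% into the stretch of the path in which the bonds change, the electronic energy at B3LYP-D3(BJ)/def2-SVP in the gas phase stands at 98.7 kcal/mol above the minimum at the reactant end of the path; H3-H4 is 0.87 Å long (bond order 0.69), C3-H3 is 2.03 Å long (0.19), C4-H4 is 1.65 Å long (0.27).

How do the bonds share the path? I check each midpoint in turn. In the calculation, C3-H3 is half changed at 28% of the stretch of the path in which the bonds change. Then C4-H4 is half changed at 32% of that stretch, and H3-H4 is half changed at 34% of that stretch. On the sequence: the blind forecast that C4-H4 would change before C3-H3 along the path stays open: the calculation does not settle it.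

How many stages does the path have? On that question, the forecast that the path would run in one stage holds: the path runs in one stage.

One question is left, the character of the transition state. On that, the forecast that the transition state would be late holds: judged by how far the bond changes have come, the transition state is late.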